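The groups at the reacting atoms can be read directly from the reaction as drawn: `N#CC/[CH:3]=[S+:6]/[O-:7].FC(F)(F)[C:4]#[C:8]C(F)(F)F>>N#CC[C@H:3]1[S:6][O:7][C:8](C(F)(F)F)=[C:4]1C(F)(F)F`. On the left stands a chain of three atoms, C3, S6 and O7. C3 carries one hydrogen and a methylene group, and that methylene group carries a cyano group, which places the nitrile carbon two bonds from C3. C3 is joined to S6 by a double bond and S6 to O7 by a single bond. S6 bears a formal positive charge, O7 a formal negative charge. The second molecule is an alkyne with the triple bond C4-C8, and each of these two carbons carries one trifluoromethyl group. As drawn, from left to right, this step is a 1,3-dipolar cycloaddition of a sulfine (a thiocarbonyl oxide) to an alkyne.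

Two bonds form in this step. C3-C4 joins the methine carbon of the sulfine to one alkyne carbon, and O7-C8 joins its oxygen to the other alkyne carbon. As drawn, C3-C4 is a carbon-carbon bond and O7-C8 a carbon-oxygen bond, so the two new bonds differ in kind. C3-S6 drops to a single bond. C4-C8 drops to a double bond. S6 and O7 stay bonded to each other in the product, and the formal charges drawn on them are gone. Every atom of the two reactants appears in the product.

The product holds a ring of five atoms, running C3, S6, O7, C8, C4 and back to C3. C8 bears O7 and one trifluoromethyl group, and C4 bears C3 and the other trifluoromethyl group. C3 keeps its hydrogen and its cyanomethyl chain. With S6 and C4 as its remaining neighbours, C3 has four different substituents, and the product is drawn with a defined configuration there. Around the reacting atoms, then, the neighbours are these: a trifluoromethyl carbon on each of C4 and C8, a methylene carbon on C3, and on S6 and O7 nothing beyond the atoms of the chain. A path was followed from the saddle point down to both ends. At the saddle point the reacting atoms C3, S6, O7, C8 and C4 form a ring of five atoms.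

At B3LYP-D3(BJ)/def2-SVP in the gas phase: electronic energies, counted from the complex of the two partners; a bond's progress is the share made of its change in Wiberg bond order between the path's two ends. The barrier comes to 12.3 kcal/mol, the reaction energy to -65.8 kcal/mol. At the saddle point C3-C4 measures 2.36 Å (bond order 0.28) and O7-C8 measures 2.03 Å (bond order 0.33). On the mean the two forming bonds have come 28% of their way at the saddle point; the 405 steps of its class computed alike show a median of 30%, eight of ten between 28% and 31%: this step lies at the lower edge of that span, within a point of its end. Up to a reaction energy of -57.5 kcal/mol, their median, these steps make up the more downhill half, with saddle points at a median of 29%; the other half at 30%: within a point of each other: in this class the two halves do not part; this step is of the more downhill half. Beside two other classes computed alike, from the most downhill on, each with its median reaction energy and the median of how far the bonds have come at its saddle points: this step's own class, 405 steps: -57.5 kcal/mol, 30%; 43 steps of the kind a retro-Diels-Alder loss of an alkene from a bicyclooctadiene to an arene: -10.3 kcal/mol, 50%; 210 steps of the kind a Diels-Alder reaction of an azine with an alkene: -7.0 kcal/mol, 42%. On a next step of this step's class allow for 2 points to either side of the class's median: eight of ten or more of its steps lie within that. The def2-SVP basis is too small for the bonds of oxidised sulfur. With the geometries unchanged, a better level, ωB97M-V/def2-TZVP, gives this step a barrier of 19.1 kcal/mol and a reaction energy of -56.6 kcal/mol. At ωB97M-V/def2-TZVP the median reaction energy for this step's class would be about -50 kcal/mol in place of -57.5 kcal/mol. At ωB97M-V/def2-TZVP the median reaction energy for the retro-Diels-Alder loss of an alkene from a bicyclooctadiene to an arene would be about -5 kcal/mol in place of -10.3 kcal/mol. At ωB97M-V/def2-TZVP the median reaction energy for the Diels-Alder reaction of an azine with an alkene would be about -13 kcal/mol in place of -7.0 kcal/mol.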